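Let us begin with what the forecaster had on the desk, and what was missing from it. You get the same view: two structures, the bonds that change, the level, the medium and a question to answer. Left out are every energy, every length and every charge of the calculation. Here is the reaction as drawn: `[CH2:8]=[NH+:3][CH2-:2].CC(C)(C)O[C:9](C)=[CH2:5]>>CC(C)(C)O[C@@:9]1(C)[CH2:2][NH:3][CH2:8][CH2:5]1`.

As drawn, from left to right, this step is a 1,3-dipolar cycloaddition of an azomethine ylide to an alkene. Partner A is `[CH2:8]=[NH+:3][CH2-:2]`, which bears C2, N3 and C8, and partner B is `[CH2:5]=[C:9](C)OC(C)(C)C`, which bears C5 and C9.

Read the drawing with me. What joins what? Partner A is a chain of three heavy atoms with N3 in the middle. N3 bears a formal positive charge, C2 bears a formal negative charge, and C8 is drawn doubly bonded to N3. Partner B has a double bond between C5 and C9. C5 is a bare methylene end, and C9 carries a methyl group and the oxygen of a tert-butoxy group. Two bonds form, C8-C5 and C2-C9, and a five-membered ring closes around a secondary amine. C8-N3 and C5-C9 each drop to a single bond.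

What would you forecast from that alone? The forecaster reasoned that partner A should be a strongly electron-rich and very reactive donor. It reasoned that partner B should be electron-rich too, because of the tert-butoxy group on C9. That pairing should give a poor orbital match, and the barrier should stand above that of a simple alkene. The forecaster judged that the reactivity of partner A should hold that barrier down.

What about the two new bonds? The forecaster expected them to be unequal. It reasoned that C2 should meet resistance on its way to C9, because of the two groups there. The oxygen lone pair should also push electron density toward C5, which in fact makes that end the more nucleophilic site, but the forecaster mistook it for the more electrophilic one. C8-C5 should then be the shorter bond at the transition state, and C2-C9 should be the longer one. The forecaster concluded that the transition state should be early, because partner A should be very reactive and the step should be strongly exergonic.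

Now open the calculation. It locates a saddle point with a single imaginary frequency of 337i cm-1, and the path runs in one stage. At the C8 end the optimised structure has C8-C5 measuring 2.43 Å at the transition state. The forecast of 2.20 Å for C8-C5 was 0.23 Å too short. At the C2 end it has C2-C9 measuring 2.44 Å. The forecast of 2.50 Å for C2-C9 was 0.06 Å too long, which counts as a hit. Where do these bonds finish? The product has C8-C5 measuring 1.56 Å at the product end of the path and C2-C9 measuring 1.55 Å. Now watch how the saddle point moves. C8-C5 makes up 52% of the stretching of the two forming bonds in the imaginary mode, and C2-C9 makes up 48% of the stretching of the two forming bonds in the imaginary mode.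

How far have the bonds come? Charges are IAO charges and bond orders are Wiberg bond orders in the IAO basis, at B3LYP-D3(BJ)/def2-SVP. On that scale the saddle point has C8-C5 with a bond order of 0.28 at the transition state and C2-C9 with a bond order of 0.25. The bonds present from the start show C8-N3 with a bond order of 1.33, N3-C2 with a bond order of 1.35 and C5-C9 with a bond order of 1.60. C8-C5 has covered 28% of the way to its product bond order, and C2-C9 has covered 26% of the way to its product bond order. Along the path C8-C5 and C2-C9 change together, and C8-C5 and C2-C9 are about equally far along at the transition state. Then where on the path does the saddle point lie? The blind forecast that the transition state would be early holds: the transition state is early.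

How much charge crosses between the partners at that point? Partner A has given up 0.13 e of charge at the transition state, and partner B has taken up 0.13 e of charge at the transition state. Now the frontier orbitals. The gap from the HOMO of partner B to the LUMO of partner A at B3LYP-D3(BJ)/def2-SVP, 6.4 eV, is larger than the gap from the HOMO of partner A to the LUMO of partner B at B3LYP-D3(BJ)/def2-SVP, 5.0 eV.

We reach the energies, and with them a convention. The setting, unless another is named: free energy (low modes after Grimme, 1 M), ωB97M-V/def2-TZVP//B3LYP-D3(BJ)/def2-SVP, the gas phase, with a barrier measured from the complex of the two partners. What does it cost to bring the partners into shape? The electronic distortion energy of partner B at B3LYP-D3(BJ)/def2-SVP in the gas phase, 9.0 kcal/mol, is larger than that of partner A, 6.7 kcal/mol. For the whole step the calculation reports a -56.7 kcal/mol reaction energy in free energy (low modes after Grimme, 1 M) between the minima at the two ends of the path at ωB97M-V/def2-TZVP//B3LYP-D3(BJ)/def2-SVP in the gas phase. Last comes the height of the climb. Keeping the structures of the saddle point and of the minima on both sides as B3LYP-D3(BJ)/def2-SVP gave them, the barrier in free energy (low modes after Grimme, 1 M) above the complex of the two partners in the gas phase is 9.4 kcal/mol at B3LYP-D3(BJ)/def2-SVP, 11.0 kcal/mol at B3LYP/6-31G(d), 8.8 kcal/mol at PBE0-D3(BJ)/def2-TZVP, 11.4 kcal/mol at ωB97X-D/6-311+G(d,p) and 10.6 kcal/mol at ωB97M-V/def2-TZVP. The blind forecast of 14.0 kcal/mol for the barrier in free energy (low modes after Grimme, 1 M) above the complex of the two partners at ωB97M-V/def2-TZVP//B3LYP-D3(BJ)/def2-SVP in the gas phase was 3.4 kcal/mol too high.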